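Bonds to make and break in `[CH2:7]=[CH:6][CH:5]=[CH2:9].O=C(C(F)(F)F)[C:3]#[C:8]c1ccccc1>>O=C(C(F)(F)F)[C:3]1=[C:8](c2ccccc2)[CH2:9][CH:5]=[CH:6][CH2:7]1`: C7-C3 and C9-C8 have to form, and the changes at C7-C6, C5-C9, C6-C5 and C3-C8 are changes of drawn bond order alone. As drawn, from left to right, this step is a Diels-Alder reaction with an alkyne as the dienophile. Turning an acyl group about its bond to the alkyne carbon can give more than one saddle point, and only one of them is given here, so its barrier is not shown to be the lowest; a check of eight reactions of amide, aldehyde, trifluoromethyl ketone and diester alkynes (b3lyp-d3bj with def2-svp, up to five starts each) found two to four, the two lowest about the same in height on six, close on two. The diene is butadiene, a chain of four carbons running C7, C6, C5, C9, with double bonds C7-C6 and C5-C9 and the single bond C6-C5 between them. Its ends, C7 and C9, are methylene ends with two hydrogens each, and C6 and C5 carry one hydrogen each. In the alkyne, C3 and C8 are joined by a triple bond. C3 carries a carbonyl carbon, and that carbonyl carbon carries the trifluoromethyl group, giving a trifluoroacetyl group on C3. C8 carries a phenyl ring. Along the diene, C7-C6 drops to a single bond, C5-C9 drops to a single bond, and C6-C5 rises to a double bond, while C3-C8, triple in the alkyne, is a double bond in the product. New in the product is a six-membered carbon ring: C3 bears the trifluoroacetyl group and C8 the phenyl ring, each on a ring double bond, and C7 and C9 are ring methylene carbons. Barriers from the separated molecules, in electronic energy, in the gas phase, on geometries optimised at B3LYP-D3(BJ)/def2-SVP. The barrier of this step: 23.7 kcal/mol at B3LYP/def2-SVP; 12.7 kcal/mol at B3LYP-D3(BJ)/def2-SVP; the move, -11.0 kcal/mol. For that change the class's median is -9.7 kcal/mol over 377 steps computed alike; eight of ten lie between -11.3 kcal/mol and -8.0 kcal/mol; this step lies inside that span. For a next step computed alike, put the B3LYP-D3(BJ)/def2-SVP barrier at the B3LYP/def2-SVP barrier plus the class's median, allowance 1.7 kcal/mol: among the steps counted the allowance covered eight of ten or more. With nothing added this step's barriers at B3LYP/def2-SVP and at B3LYP-D3(BJ)/def2-SVP lie 11.0 kcal/mol apart; counting the median in, the sum is 14.0 kcal/mol, the distance 1.3 kcal/mol: within the allowance. The 377 steps counted include this step.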